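`C1CC1[N+:7](=[CH2:3])[O-:1].CN(C)[C:2]#[C:4]C`

Student: How do these two molecules become one ring, and what happens on the way there?

Tutor: Begin with the ring of five atoms in which the bonds change: O1, N7 and C3 come from one molecule, C2 and C4 from the other. The reaction as drawn is `C1CC1[N+:7](=[CH2:3])[O-:1].CN(C)[C:2]#[C:4]C>>CN(C)[C:2]1=[C:4](C)[CH2:3][N:7](C2CC2)[O:1]1`. As drawn, from left to right, this step is a 1,3-dipolar cycloaddition of a nitrone to an alkyne.

Take the two molecules in turn. On one side stands `C1CC1[N+:7](=[CH2:3])[O-:1]`. Its N7 carries a cyclopropyl group and a formal positive charge; it is double-bonded to the methylene carbon C3 and single-bonded to O1, which carries a formal negative charge. On the other side stands `CN(C)[C:2]#[C:4]C`. Its C2 and C4 are joined by a triple bond; C2 bears the dimethylamino group and C4 a methyl group. The product is `CN(C)[C:2]1=[C:4](C)[CH2:3][N:7](C2CC2)[O:1]1`. Reading the two sides against each other, you can see that two bonds form: C3-C4 and O1-C2. C3-N7 drops to a single bond. C4-C2 is drawn triple on the left and double on the right. The cyclopropyl group stays on N7, the dimethylamino group on C2 and the methyl group on C4.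

That much the drawing tells us, and the rest comes from the calculation. The setting, unless another is named: electronic energy, B3LYP-D3(BJ)/def2-SVP, the gas phase; a barrier is measured from the complex of the two partners. By bond order is meant the Wiberg bond order in the IAO basis.

Now follow the path from the reactant end, and keep your eye on two pairs of atoms, C3 with C4 and O1 with C2. 2% into the stretch of the path in which the bonds change, the electronic energy at B3LYP-D3(BJ)/def2-SVP in the gas phase stands at 8.0 kcal/mol above the complex of the two partners; C3-C4 is 2.56 Å long (bond order 0.07), O1-C2 is 2.76 Å long (0.04).

Where does the transition state lie? The transition state lies at 31% of the stretch of the path in which the bonds change.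

How high does that saddle point stand? The calculation gives a 16.0 kcal/mol barrier in electronic energy above the complex of the two partners at B3LYP-D3(BJ)/def2-SVP in the gas phase. Beside it stands a 19.8 kcal/mol barrier in electronic energy above the complex of the two partners at ωB97M-V/def2-TZVP//B3LYP-D3(BJ)/def2-SVP in the gas phase.

How far have the two forming bonds come at that point? At the transition state the two forming bonds stand, on average, at 31% of their change in bond order; under 40% counts as early and over 60% as late, so it is early; the per cent of the stretch measures something else, the place on the way.

Which of C3-C4 and O1-C2 has come further there? At the transition state, O1-C2 is less advanced than C3-C4.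

Do C3-C4 and O1-C2 change together or one after the other? Along the path C3-C4 changes before O1-C2. C3-C4 has made half of its change by 35% of the stretch of the path in which the bonds change, and O1-C2 has made half of its change by 67% of that stretch. The path runs in one stage.

Now return to O1 and C2, with C3 and C4 beside them. 76% into the stretch of the path in which the bonds change, the electronic energy at B3LYP-D3(BJ)/def2-SVP in the gas phase stands at 8.7 kcal/mol below the complex of the two partners; C3-C4 is 1.55 Å long (bond order 0.93), O1-C2 is 1.88 Å long (0.60). The point at 76% of that stretch is not the path's end: its energy stands 31.5 kcal/mol above the minimum at the product end of the path. For the step as drawn there is a reaction energy of -40.2 kcal/mol in electronic energy between the minima at the two ends of the path at B3LYP-D3(BJ)/def2-SVP in the gas phase.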